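Bonds first, and I read them off `COC(=O)Oc1ccccc1[C:7]1=[CH:9][C:8](=[O:6])[C:2](=[O:3])[O:1]1>>COC(=O)Oc1ccccc1[C:7]([CH:9]=[C:8]=[O:6])=[O:1].[C-:2]#[O+:3]`. O1-C2 breaks. C2-C8 breaks. No new bond joins atoms that were apart. The ring as drawn has five atoms: O1, C2, C8, C9 and C7. C2 leaves it with O3 attached. O1-C7 rises to a double bond. C9-C7 drops to a single bond. C8-C9 rises to a double bond. C2-O3 rises to a triple bond. C7 carries the benzene ring, and that ring carries the methyl carbonate group. I leave that part alone, since none of its bonds is on my list.

As drawn, from left to right, this step is a loss of carbon monoxide from a furan-2,3-dione to an alpha-oxoketene.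

Now I need a place to stand. The saddle point and the minima on both sides were optimised at B3LYP-D3(BJ)/def2-SVP, and every remaining level is a single point on those geometries. How high is the barrier at the geometry's own level? What do the remaining levels give for this saddle point? How far does each number sit from the first? I fix the convention: unless something else is named, an energy here is an electronic energy at B3LYP-D3(BJ)/def2-SVP in the gas phase, and a barrier is counted from the reactant at its lowest located minimum.

I begin at the geometry's own level, where the calculation gives a barrier of 29.1 kcal/mol in electronic energy above the reactant at its lowest located minimum at B3LYP-D3(BJ)/def2-SVP in the gas phase. With the dispersion term removed, I have a barrier of 30.0 kcal/mol in electronic energy above the reactant at its lowest located minimum at B3LYP/def2-SVP//B3LYP-D3(BJ)/def2-SVP in the gas phase. Now the basis sets, one after another. The first brings a barrier of 27.9 kcal/mol in electronic energy above the reactant at its lowest located minimum at B3LYP-D3(BJ)/6-31G(d)//B3LYP-D3(BJ)/def2-SVP in the gas phase. The second brings a barrier of 26.0 kcal/mol in electronic energy above the reactant at its lowest located minimum at B3LYP-D3(BJ)/def2-TZVP//B3LYP-D3(BJ)/def2-SVP in the gas phase. Two levels remain. One has a barrier of 29.8 kcal/mol in electronic energy above the reactant at its lowest located minimum at M06-2X/def2-TZVP//B3LYP-D3(BJ)/def2-SVP in the gas phase. The final one has a barrier of 34.2 kcal/mol in electronic energy above the reactant at its lowest located minimum at ωB97X-D/def2-SVP//B3LYP-D3(BJ)/def2-SVP in the gas phase.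

Now the reaction energies, and I keep my order. I begin with a 23.7 kcal/mol reaction energy in electronic energy between the separate, relaxed molecules of the two sides at B3LYP-D3(BJ)/def2-SVP in the gas phase. Next stands a 20.4 kcal/mol reaction energy in electronic energy between the separate, relaxed molecules of the two sides at B3LYP/def2-SVP//B3LYP-D3(BJ)/def2-SVP in the gas phase. The basis sets bring a 23.9 kcal/mol reaction energy in electronic energy between the separate, relaxed molecules of the two sides at B3LYP-D3(BJ)/6-31G(d)//B3LYP-D3(BJ)/def2-SVP in the gas phase and then a 16.8 kcal/mol reaction energy in electronic energy between the separate, relaxed molecules of the two sides at B3LYP-D3(BJ)/def2-TZVP//B3LYP-D3(BJ)/def2-SVP in the gas phase. The two remaining levels bring a 15.5 kcal/mol reaction energy in electronic energy between the separate, relaxed molecules of the two sides at M06-2X/def2-TZVP//B3LYP-D3(BJ)/def2-SVP in the gas phase and then a 23.8 kcal/mol reaction energy in electronic energy between the separate, relaxed molecules of the two sides at ωB97X-D/def2-SVP//B3LYP-D3(BJ)/def2-SVP in the gas phase.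

Back to the barrier, to answer my last question. I go through the levels once again. I open with the term I removed: at B3LYP-D3(BJ)/def2-SVP, in electronic energy, the D3(BJ) dispersion term moves the barrier, counted from the reactant at its lowest located minimum, by 0.9 kcal/mol, which counts as about the same. For the first basis set, in electronic energy in the gas phase, the change from B3LYP-D3(BJ)/def2-SVP to B3LYP-D3(BJ)/6-31G(d)//B3LYP-D3(BJ)/def2-SVP lowers the barrier, counted from the reactant at its lowest located minimum, by 1.2 kcal/mol. For the second, in electronic energy in the gas phase, the change from B3LYP-D3(BJ)/def2-SVP to B3LYP-D3(BJ)/def2-TZVP//B3LYP-D3(BJ)/def2-SVP lowers the barrier, counted from the reactant at its lowest located minimum, by 3.1 kcal/mol. I take the remaining pair one at a time. In electronic energy in the gas phase, the change from B3LYP-D3(BJ)/def2-SVP to M06-2X/def2-TZVP//B3LYP-D3(BJ)/def2-SVP moves the barrier, counted from the reactant at its lowest located minimum, by 0.7 kcal/mol, which counts as about the same. Finally, in electronic energy in the gas phase, the change from B3LYP-D3(BJ)/def2-SVP to ωB97X-D/def2-SVP//B3LYP-D3(BJ)/def2-SVP raises the barrier, counted from the reactant at its lowest located minimum, by 5.1 kcal/mol.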